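`CC[S:5]([CH2:7][CH3:4])=[N:3]S(=O)(=O)c1ccccc1F`

Sulfur S5 of the sulfilimine `CC[S:5]([CH2:7][CH3:4])=[N:3]S(=O)(=O)c1ccccc1F` carries two ethyl groups, and nitrogen N3, drawn with a double bond to S5, carries a sulfonyl group whose benzene ring has a fluorine ortho to the sulfonyl sulfur. With labels on the reacting atoms, the step is drawn as `CC[S:5]([CH2:7][CH3:4])=[N:3]S(=O)(=O)c1ccccc1F>>[CH2:4]=[CH2:7].CC[S:5][NH:3]S(=O)(=O)c1ccccc1F`. As drawn, from left to right, this step is a syn elimination of a sulfilimine over five centres, the nitrogen taking the beta hydrogen, giving an alkene and a sulfenamide. Of the two ethyl groups, one takes part in the bond changes: C7 is its methylene carbon, bonded to S5, and C4 is its methyl carbon, which holds H4. Apart from these bonds, C4 and C7 carry hydrogen atoms alone, and each becomes a methylene end of the alkene. The product side holds two molecules. One is ethene, `[CH2:4]=[CH2:7]`, built from C4 and C7. The other is the sulfenamide `CC[S:5][NH:3]S(=O)(=O)c1ccccc1F`, in which S5 and N3 are joined by a single bond and N3 bears the former H4. H4-N3 is the new bond, and the nitrogen that holds no hydrogen in the reactant holds H4 in the product. H4-C4 breaks, and C7-S5 breaks, which separates the two carbons C4 and C7 from S5. C4-C7, a single bond on the left, rises to a double bond on the right. S5 has three bonded atoms on the left and two on the right, while N3 has two on the left and three on the right. In this class one molecule becomes two; both reaction energies are differences between the separate, relaxed molecules of the two sides, product side less reactant side; energies, geometries and harmonic frequencies alike come from B3LYP-D3(BJ)/def2-SVP, gas phase; each species counts as an ideal gas at 1 atm, 298.15 K; what is called the entropy term is minus the temperature times the change of entropy: plus where entropy is lost, minus where it is gained. The correction of this step is -14.2 kcal/mol: its reaction energy is 2.1 kcal/mol in electronic energy and -12.1 kcal/mol in free energy. One molecule ends as two, so vibration has turned into free motion: the entropy term alone comes to -12.0 kcal/mol; beside the entropy term stands -2.2 kcal/mol of zero-point energy and thermal enthalpy. For the 8,900 computed steps of whatever class in which one molecule becomes two, the largest with 27 non-hydrogen atoms, the correction has a median of -15.2 kcal/mol, and four in five lie between -17.1 kcal/mol and -13.4 kcal/mol; so the rule by the count of molecules reads, for a step of no known class: its electronic reaction energy less 15.2 kcal/mol, with 1.9 kcal/mol as the margin. That margin comes from the steps counted, most of which lose a small molecule, and does not hold for every class: many steps that split a molecule take off about 18 kcal/mol. Narrowed to this class (95 counted steps) the median correction is -13.7 kcal/mol and four in five fall between -15.0 kcal/mol and -13.3 kcal/mol; the step told here stands inside that range. The class's rule gives a further step's reaction energy in free energy as its electronic reaction energy less 13.7 kcal/mol, and its margin is 1.3 kcal/mol, that range's farthest reach from its median, which covers at least four in five of the counted steps; the margins told here describe the correction's spread, not the reaction energy's accuracy. Worked on this step, the rule by the count of molecules gives -13.1 kcal/mol; the calculation has -12.1 kcal/mol; the two lie 1.0 kcal/mol apart, inside the count's margin of 1.9 kcal/mol. With the class's median instead, 2.1 kcal/mol less 13.7 kcal/mol makes -11.6 kcal/mol, 0.5 kcal/mol away from the computed -12.1 kcal/mol, inside the class's margin of 1.3 kcal/mol; of the two the class's rule lands nearer.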